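`COC(=O)O[C@H]1C[C@H:7]2[N:3]=[N:1][C@@H:8]1[CH:2]=[N:5]2`

Start with what is drawn and trust nothing else yet. C7 and C8 are the bridgeheads, joined by three bridges. One is the azo unit N3=N1, another is the imine unit N5=C2, and the third is a methylene next to the ring carbon that bears the methyl carbonate group. C7 carries N5, the nitrogen end of the imine unit. C8 carries C2, its carbon end, and stands next to the carbonate-bearing carbon. The step as drawn is `COC(=O)O[C@H]1C[C@H:7]2[N:3]=[N:1][C@@H:8]1[CH:2]=[N:5]2>>COC(=O)O[C@H]1C[CH:7]=[N:5][CH:2]=[CH:8]1.[N:1]#[N:3]`. As drawn, from left to right, this step is a retro-Diels-Alder loss of dinitrogen from the bridged adduct of an azine and an alkene or allene. Two bonds break, C8-N1 and N3-C7, and what remains is a six-membered ring carrying the carbonate group.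

What should these structures lead one to anticipate? The forecaster reasoned that the new nitrogen-nitrogen triple bond would supply a very large driving force and would place the transition state early. The forecaster argued that the lone pair of N5 would directly stabilise any electron deficiency developing at C7. C8 should get weaker help, through the carbon-nitrogen pi bond alone. The forecaster assumed that the neighbouring carbonate-bearing carbon would offer no help. From this one would expect N3-C7 to run ahead of C8-N1, with the second bond following in a single stage and no intermediate. The forecaster judged that the conjugated new ring would make this loss of dinitrogen comparatively easy and fixed on one figure for the barrier.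

Now to the calculation: here the level is B3LYP-D3(BJ)/def2-SVP in the gas phase, energies are told in electronic energy and a barrier is measured from the minimum at the reactant end of the path, save where something else is named. Bond orders are Wiberg bond orders in the IAO basis and charges are IAO charges.

What do C8-N1 and N3-C7 measure at the foot of the climb? 1% of the way along the stretch of the path in which the bonds change, the electronic energy at B3LYP-D3(BJ)/def2-SVP in the gas phase lies 1.2 kcal/mol above the minimum at the reactant end of the path; C8-N1 measures 1.59 Å (bond order 0.87), N3-C7 measures 1.56 Å (0.88).

Where on that stretch is the saddle point? The transition state lies at 26% of the stretch of the path in which the bonds change.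

How high is it, and does one level suffice to say? The calculation gives a 10.2 kcal/mol barrier above the minimum at the reactant end of the path, in electronic energy at ωB97M-V/def2-TZVP//B3LYP-D3(BJ)/def2-SVP in the gas phase. The path's own figure is a 6.8 kcal/mol barrier above the minimum at the reactant end of the path, in electronic energy at B3LYP-D3(BJ)/def2-SVP in the gas phase. The blind forecast of 19.0 kcal/mol for the barrier in electronic energy above the minimum at the reactant end of the path at B3LYP-D3(BJ)/def2-SVP in the gas phase turned out 12.2 kcal/mol too high. The blind forecast that the transition state would be early holds: judged by how far the bond changes have come at the transition state, 37% on average (under 40% early, over 60% late), the transition state is early; the per cent of the stretch says where it lies on the way, which is another measure.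

Does either of C8-N1 and N3-C7 stand ahead of the other at the saddle point? C8-N1 and N3-C7 are about equally far along at the transition state.

And further along, where does each bond stand? C8-N1 is half changed at 33% of the stretch of the path in which the bonds change, and N3-C7 is half changed at 36% of that stretch. On the sequence of these two breakings, the blind forecast that N3-C7 would change before C8-N1 along the path stays open: the calculation does not settle it. The forecast that the path would run in one stage holds: the path has a single stage.

What is left of C8-N1 and N3-C7 at the far side of the stretch? 98% of the way along the stretch of the path in which the bonds change, the electronic energy at B3LYP-D3(BJ)/def2-SVP in the gas phase lies 22.6 kcal/mol below the minimum at the reactant end of the path; C8-N1 measures 2.54 Å (bond order 0.05), N3-C7 measures 2.48 Å (0.05).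

The point at 98% of that stretch is not the path's end: its energy stands 12.9 kcal/mol above the minimum at the product end of the path. The step has a -35.5 kcal/mol reaction energy between the minima at the two ends of the path, in electronic energy at B3LYP-D3(BJ)/def2-SVP in the gas phase.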